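How high is the barrier for the one new bond that this step has to make? Look at the structures: `[C@H]12c3cc(c(OC[CH:9]=[CH2:5])[c:3]c3[C@H](C)CCC[C@]2(C)O1)C>>[CH2:5][C@H:9]1COc2c(C)cc3c([C@H](C)CCC[C@]4(C)O[C@@H]43)[c:3]12`. In kind, the step is a closure of a five-membered ring by an aryl radical onto an allyl group. What can you read off the drawing? On the left, C3 is a carbon of the benzene ring, it carries the radical, and it has no hydrogen. One ring neighbour of C3 bears an oxygen, and that oxygen carries a methylene group joined to C9, which is double-bonded to C5. The other ring neighbour of C3 bears a methyl-substituted carbon of the fused ring. Which bonds change? C9-C3 forms. C5-C9 drops to a single bond, and the radical is drawn on C5, now a methylene carbon. Nothing is drawn as breaking.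

So what do you ask of the transition state? How long is the forming bond there, and what has become of the double bond? Put the pictures side by side. The reactant has C5-C9 measuring 1.32 Å at the path's start. The transition state has C9-C3 of length 2.29 Å at the saddle point, beside C5-C9 at 1.35 Å in the transition state. The product has a C9-C3 distance of 1.53 Å in the path's last minimum, beside C5-C9 of length 1.49 Å in the path's last minimum.

Now to the energies, with one note first: the zero is the starting minimum, in gas-phase electronic energy. OrbMol v2 (a neural network potential) produced energies and coordinates. How high is it, then? For this ring closure the computation shows a barrier that comes to 5.0 kcal/mol. And where does the step finish? The balance is a reaction energy that comes to -30.3 kcal/mol from the first minimum to the last. The barrier is that of one starting conformer. The potential imitates ωB97M-V with def2-TZVPD.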